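Which groups sit on or next to the reacting atoms of `C[C:3]1=[CH:1]CC[CH:8]=[CH:6]1.N#C[C:7]#[C:4]C#N>>C[C:3]1=[CH:6][C@@H:8]2CC[C@H:1]1[C:7](C#N)=[C:4]2C#N`? A methyl group stands on C3, next to the diene end C1, and each of the alkyne carbons C7 and C4 carries a cyano group. C1 and C8 each carry one hydrogen and are joined to a methylene group of the six-membered ring. Two bonds form, C1-C7 and C8-C4. C3-C6 rises to a double bond, C1-C3 and C6-C8 drop to single bonds, and C7-C4 drops to a double bond.

As drawn, from left to right, this step is a Diels-Alder reaction with an alkyne as the dienophile.

What ought one to ask of the barrier? The forecaster reasoned that the two cyano groups would drain electron density from C7 and C4. It reasoned that the alkyne would be an exceptionally willing acceptor. The methyl group should enrich the diene only mildly. The forecaster expected no conformational cost from a diene locked in its reactive shape.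

And the energy of the whole change? The forecaster reasoned that two diene pi bonds and one alkyne pi bond would become two single bonds and one alkene pi bond. It judged this a strongly favourable exchange. It expected the bicyclic cage to take back some of that gain.

Which barrier, though, is meant? The convention has to be fixed: the level is ωB97M-V/def2-TZVP//B3LYP-D3(BJ)/def2-SVP in the gas phase and the energies are given in electronic energy, unless something else is named; a barrier is counted from the separated molecules. The calculation gives a barrier of 13.1 kcal/mol in electronic energy above the separated molecules at ωB97M-V/def2-TZVP//B3LYP-D3(BJ)/def2-SVP in the gas phase. The blind forecast of 15.0 kcal/mol for the barrier in electronic energy above the separated molecules at ωB97M-V/def2-TZVP//B3LYP-D3(BJ)/def2-SVP in the gas phase was 1.9 kcal/mol too high, which counts as a hit.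

Is that the whole answer? With zero-point energy the computed figure is a barrier of 14.0 kcal/mol in electronic energy with zero-point energy above the separated molecules at ωB97M-V/def2-TZVP//B3LYP-D3(BJ)/def2-SVP in the gas phase. For enthalpy the saddle point stands at a barrier of 13.6 kcal/mol in enthalpy above the separated molecules at ωB97M-V/def2-TZVP//B3LYP-D3(BJ)/def2-SVP in the gas phase.

What does a question about rates need? The quantity that enters a rate constant is the height of the saddle point once the thermal terms are counted in. Here the computed value is a barrier of 24.5 kcal/mol in free energy (harmonic, 1 atm) above the separated molecules at ωB97M-V/def2-TZVP//B3LYP-D3(BJ)/def2-SVP in the gas phase. A different treatment of the low modes brings a barrier of 25.2 kcal/mol in free energy (low modes after Grimme, 1 atm) above the separated molecules at ωB97M-V/def2-TZVP//B3LYP-D3(BJ)/def2-SVP in the gas phase. The other standard state yields a barrier of 22.6 kcal/mol in free energy (harmonic, 1 M) above the separated molecules at ωB97M-V/def2-TZVP//B3LYP-D3(BJ)/def2-SVP in the gas phase and a barrier of 23.4 kcal/mol in free energy (low modes after Grimme, 1 M) above the separated molecules at ωB97M-V/def2-TZVP//B3LYP-D3(BJ)/def2-SVP in the gas phase.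

How far does the electronic barrier depend on the method, with the structures fixed? Keeping the structures of the saddle point and of the minima on both sides as B3LYP-D3(BJ)/def2-SVP gave them, the barrier in electronic energy above the separated molecules in the gas phase is 8.0 kcal/mol at B3LYP-D3(BJ)/def2-SVP, 6.5 kcal/mol at B3LYP-D3(BJ)/6-31G(d), 12.5 kcal/mol at ωB97X-D/def2-SVP and 13.1 kcal/mol at ωB97M-V/def2-TZVP. Set against B3LYP-D3(BJ)/def2-SVP, B3LYP-D3(BJ)/6-31G(d)//B3LYP-D3(BJ)/def2-SVP lowers the barrier, counted from the separated molecules, by 1.5 kcal/mol, both in electronic energy in the gas phase. Set against B3LYP-D3(BJ)/def2-SVP, ωB97X-D/def2-SVP//B3LYP-D3(BJ)/def2-SVP raises the barrier, counted from the separated molecules, by 4.4 kcal/mol, both in electronic energy in the gas phase.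

Where does the step lead? The path ends with a -57.0 kcal/mol reaction energy in electronic energy between the minima at the two ends of the path at ωB97M-V/def2-TZVP//B3LYP-D3(BJ)/def2-SVP in the gas phase. The same minima show a -50.3 kcal/mol reaction energy in electronic energy between the minima at the two ends of the path at B3LYP-D3(BJ)/def2-SVP in the gas phase. The separated molecules show a -62.3 kcal/mol reaction energy in electronic energy between the separate, relaxed molecules of the two sides at ωB97M-V/def2-TZVP//B3LYP-D3(BJ)/def2-SVP in the gas phase. The blind forecast of -50.0 kcal/mol for the reaction energy in electronic energy between the separate, relaxed molecules of the two sides at ωB97M-V/def2-TZVP//B3LYP-D3(BJ)/def2-SVP in the gas phase was 12.3 kcal/mol too high.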